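For the step `C[C:8](C)=[N:6][CH:7](C)[CH:4]=O>>C[C:8](C)(/[N:6]=[CH:7]/C)[CH:4]=O`, what happens at the reacting atoms, and how does the barrier of this step stand among the steps of its class?

C8-C4 has to be made and C7-C4 has to be broken. Steps of two public data sets, computed anew, with the same pattern of forming, breaking and order-changing bonds between the same elements make up its class.

The reactant is an open-chain imine that also carries an aldehyde group. Its carbon-nitrogen double bond joins C8 to N6. Beyond N6, C8 bears two methyl groups and no hydrogen. N6 bears C8 and C7 and no hydrogen either. C7 is a saturated carbon with four different neighbours: N6, a methyl group, one hydrogen and C4. C4 is the formyl carbon: it bears one hydrogen and a double bond to oxygen, and its single bond to C7 is its one link to the rest of the molecule. The reacting atoms are thus C8, N6, C7 and C4, a chain in that order with C8 and C4 at its two ends.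

In this step C4 exchanges C7 as its partner for C8, with N6 lying between these two carbons. C7-C4 breaks and the new bond C8-C4 forms. C7-N6 rises to a double bond, and C8-N6 drops to a single bond. At the saddle point the reacting atoms form a ring of four atoms. The carbon-oxygen double bond, the methyl groups and the hydrogens on C4 and C7 stand outside the list of changing bonds, and no atom carries a formal charge on either side.

The product is an open-chain imine with an aldehyde group again, an isomer of the reactant. Its C8 now bears the formyl group beside its two methyl groups and N6, and its C7 bears N6, a methyl group and one hydrogen.

Gas phase, electronic energies, barriers from the minimum at the reactant end of the path; the geometries come from B3LYP-D3(BJ)/def2-SVP. +2.1 kcal/mol: by so much this step's barrier moves from M06-2X/def2-TZVP, 69.9 kcal/mol, to ωB97M-V/def2-TZVP, 72.0 kcal/mol. That move has a median of +0.7 kcal/mol in its class (135 steps computed alike) and runs from -1.7 kcal/mol to +2.5 kcal/mol in eight of ten: this step lies inside that span. Add the class's median to a barrier at M06-2X/def2-TZVP: in eight of ten or more of these steps the sum lay within 2.4 kcal/mol of the barrier at ωB97M-V/def2-TZVP; on a next step of the class allow for as much. This step's own sum, 70.6 kcal/mol, misses its barrier at ωB97M-V/def2-TZVP by 1.4 kcal/mol: within the allowance; without the median added the miss is 2.1 kcal/mol; this step is itself among the 135 steps counted.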